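How high is the barrier when an amide carbonyl swings around its bond to a nitrogen that carries an aromatic ring? We start at the board with `Oc1c(Sc2ncn[nH:6]2)c[c:3]([NH:2][C:4](/C=C/c2ccc(Cl)cc2)=[O:5])c2ccccc12`, molecule A, and beside it we put `COc1ccc(-c2ccc3c(N)c([C:9](=[O:10])[NH:11][c:7]4cc(F)ccc4F)sc3n2)cc1`, molecule B.

The step, each time, is a turn about the carbon-nitrogen bond in an N-aryl amide. In both drawings the nitrogen holds one hydrogen, one aromatic ring carbon and one carbonyl carbon, and that shared trio is what we follow. Both geometries and energies were computed with OrbMol v2 (a neural network potential).

Now we read what differs at the moving part. In molecule A, N2 sits on C3 of a naphthalene ring system, and C4 carries an alkene that ends in a chlorophenyl ring. In molecule B, N11 sits on C7 of a phenyl ring bearing fluorines, and C9 sits on the thiophene ring of a thiophene fused to a pyridine. An amino group occupies the thiophene carbon next to the one that bears C9, and a methoxyphenyl ring hangs from the pyridine at the far end.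

We take molecule A first. In the form it leaves C3 of molecule A stands on the side of O5, and in the form it reaches H2 does. C4-N2 of molecule A is 1.37 Å in the form it leaves, 1.45 Å at the saddle point and 1.37 Å in the form it reaches. The naphthalene also carries a hydroxyl group and, through sulfur, a triazole ring, and H6 sits on a nitrogen of that triazole. We track this hydrogen against the carbonyl oxygen. At the transition state the distance H6···O5 of molecule A comes to 3.1 Å; it is 2.1 Å in the form it leaves and 6.8 Å in the form it reaches. A turn about N2-C3 of molecule A comes with the motion. Gas-phase electronic energy is meant, counted from the starting form. We write down a barrier of 17.4 kcal/mol for molecule A. One starting conformer of each molecule was followed. The step of molecule A ends 2.9 kcal/mol above its start.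

We turn to molecule B. The side of O10 of molecule B is held by C7 in the form it leaves and by H11 in the form it reaches. C9-N11 of molecule B is 1.37 Å in the form it leaves, 1.45 Å in the transition structure and 1.38 Å in the form it reaches. The board now gets a barrier of 11.5 kcal/mol for molecule B. OrbMol v2 approximates ωB97M-V/def2-TZVPD. The end of molecule B lies 5.2 kcal/mol above the start. A single transition state was located in each molecule, and others may exist.

We set the two values side by side. From molecule B to molecule A the barrier goes up by 5.9 kcal/mol. We then read both drawings again, ring by ring, from the amide outward. The molecules differ in more than the groups beside the axis.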